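How far did a forecast made from the structures alone land from the calculation on this step, where two hydrogens pass from one molecule onto a triple bond?

Let us take it in order. On seeing the structures, the forecaster thought of one cyclic transition state with both hydrogens in flight at once. Before following that thought, look at the drawing with me. Partner A is `C=N[NH:4][NH2:9]`, which bears H4, N4, H9 and N9, and partner B is `[CH:6]#[CH:2]`, which bears C2 and C6. N4 carries H4 and is joined to the nitrogen of the imine group, and N9 next to it carries H9. The bonds C2-H4 and C6-H9 form, while N4-H4 and N9-H9 break. N4-N9 rises to a double bond, and the triple bond C2-C6 drops to a double bond. The reacting atoms N4, H4, C2, C6, H9 and N9 form a ring of six atoms at the transition state. Keep those four forming and breaking bonds in mind; every length further on belongs to one of them.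

Now the road to the guesses. The forecaster reasoned that the saturated nitrogen unit had to build its nitrogen-nitrogen pi bond during the step. It thought that holding both hydrogens in the bridge at once would cost energy before the carbon-hydrogen bonds were well developed. From those costs it guessed a figure for the barrier. The forecaster reasoned that the imine group on N4 would make H4 easier to release than H9 on N9. It expected the transfer of H4 to C2 to run a little ahead of the transfer of H9 to C6. It expected both forming bonds to be developed to a like degree, with C2-H4 the shorter. The forecaster judged that bond making and bond breaking would stand level. It concluded that the transition state would be central.

Hold on to those guesses while we open the calculation, one item at a time. The transition state it locates carries a single imaginary frequency of 1392i cm-1, and along the path the bonds change in one stage.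

Energies come next, and energies are given in electronic energy at B3LYP-D3(BJ)/def2-SVP in the gas phase, unless something else is named, and a barrier is counted from the separated molecules. Across the whole step there is a reaction energy in electronic energy between the separate, relaxed molecules of the two sides at B3LYP-D3(BJ)/def2-SVP in the gas phase that comes to -22.2 kcal/mol. Reaching the saddle point costs each partner something, and the electronic distortion energy of partner A at B3LYP-D3(BJ)/def2-SVP in the gas phase, 40.0 kcal/mol, is larger than that of partner B, 20.5 kcal/mol. The 40.0 kcal/mol of electronic energy to distort partner A, the 20.5 kcal/mol of electronic energy to distort partner B and the electronic interaction energy of -31.4 kcal/mol between them add up to the barrier of 29.1 kcal/mol in electronic energy above the separated molecules at B3LYP-D3(BJ)/def2-SVP in the gas phase. The blind forecast of 28.0 kcal/mol for the barrier in electronic energy above the separated molecules at B3LYP-D3(BJ)/def2-SVP in the gas phase was 1.1 kcal/mol too low, which counts as a hit.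

Turn now to the geometry, and begin with the new bonds on the carbon side. The product molecule ends with C2-H4 at 1.10 Å at the product end of the path, and the optimised transition state has C2-H4 at 1.34 Å at the transition state. The forecast of 1.45 Å for C2-H4 was 0.11 Å too long. The other new bond reaches C6-H9 at 1.09 Å at the product end of the path, and the saddle point holds C6-H9 at 1.58 Å at the transition state. The forecast of 1.52 Å for C6-H9 was 0.06 Å too short, which counts as a hit.

On the nitrogen side the breaking bonds start out with N4-H4 at 1.03 Å at the reactant end of the path and N9-H9 at 1.02 Å. The saddle point holds N4-H4 at 1.31 Å at the transition state and N9-H9 at 1.14 Å. In the motion across the saddle, of the stretching of the four forming and breaking bonds in the imaginary mode, N4-H4 makes up 39%, and of the stretching of the four forming and breaking bonds in the imaginary mode, C2-H4 makes up 38%.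

The frontier orbitals can be read as a pair of routes between the molecules, and the gap from the HOMO of partner B to the LUMO of partner A, 8.2 eV, is larger than the gap from the HOMO of partner A to the LUMO of partner B, 7.0 eV. Next comes the charge, and for everything that remains, the charges are IAO charges and the bond orders are of Wiberg's kind, in the IAO basis. Partner A has given up 0.17 e of charge at the transition state, and partner B has taken up 0.17 e of charge at the transition state. Take N9 as one atom to watch: it starts with a charge of -0.43 e on N9 at the reactant end of the path and stands at the saddle point with a charge of -0.31 e on N9 at the transition state. On the carbon side, C2 starts with a charge of -0.19 e on C2 at the reactant end of the path and stands at the saddle point with a charge of -0.27 e on C2 at the transition state.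

That leaves the question of how far the bonds have come. The two heavy-atom bonds of the ring show N4-N9 with a bond order of 1.27 and C2-C6 with a bond order of 2.38. Among the bonds to hydrogen, C2-H4 has made 48% of its change in bond order, and N4-H4 has made 49% of its change in bond order. For the other pair, C6-H9 has made 26% of its change in bond order, and N9-H9 has made 27% of its change in bond order. The forming bonds are thus less evenly developed than the forecaster expected. On average the four forming and breaking bonds stand at 37% of their change in bond order. The step as a whole has a synchronicity of 0.80 at the transition state. The blind forecast that the transition state would be central does not hold: the transition state is early. On the same geometries the more reliable ωB97M-V/def2-TZVP puts this step's barrier about 10 kcal/mol higher than B3LYP-D3(BJ)/def2-SVP does, which would make it about 39 kcal/mol.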